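`C[C:1]1(C)[O:6][CH:9]=[C:8]1C(F)F`

Trust nothing yet; check the drawing atom by atom. C1 carries two methyl groups and is bonded to O6 and to C8, and it bears no hydrogen. C8 carries the difluoromethyl group and is doubly bonded to C9. C9 bears one hydrogen and is bonded to O6. These four atoms, C1, O6, C9 and C8, close a four-membered ring.

The reaction as drawn is `C[C:1]1(C)[O:6][CH:9]=[C:8]1C(F)F>>C[C:1](C)=[C:8](C(F)F)[CH:9]=[O:6]`. The step drawn here, read from left to right, is a four-electron ring opening of a 2H-oxete.

In the drawing one bond breaks, O6-C1. O6-C9 rises to a double bond, C8-C1 rises to a double bond, and C9-C8 drops to a single bond. On the right of the arrow, C1 still carries its two methyl groups and C8 its difluoromethyl group, while C9 keeps its hydrogen and O6 is bonded to C9 alone. The ring is gone, and C9 and O6 belong to an aldehyde group. The drawing names these bonds and stops there: it gives no energy and no position for the transition state.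

By bond order is meant the Wiberg bond order in the IAO basis, by charge the IAO charge. Unless the sentence names something else, read every energy as electronic energy at B3LYP-D3(BJ)/def2-SVP in the gas phase and every barrier as measured from the minimum at the reactant end of the path.

The bond to watch is O6-C1. How long is it near the start of the stretch in which the bonds change, and at what energy? Once 5% of the stretch of the path in which the bonds change lies behind, the electronic energy at B3LYP-D3(BJ)/def2-SVP in the gas phase has come to 9.2 kcal/mol above the minimum at the reactant end of the path; O6-C1 measures 1.63 Å (bond order 0.80).

How far along the stretch does O6-C1 reach the middle of its change? O6-C1 has made half of its change by 55% of the stretch of the path in which the bonds change. Along the path the bonds change in one stage.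

Where, then, does the transition state lie? 62% of the stretch of the path in which the bonds change lies before the transition state. And judged by bond change, how far has it come? Judged by how far the bond change has come at the transition state, 60% (under 40% early, over 60% late), the transition state is central; the per cent of the stretch says where it lies on the way, which is another measure.

How high does it stand? The calculation finds a barrier that comes to 22.8 kcal/mol above the minimum at the reactant end of the path, in electronic energy at B3LYP-D3(BJ)/def2-SVP in the gas phase. Beside it stands a barrier that comes to 26.3 kcal/mol above the minimum at the reactant end of the path, in electronic energy at ωB97M-V/def2-TZVP//B3LYP-D3(BJ)/def2-SVP in the gas phase.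

Back to O6-C1 on the product side of the transition state: what are its length and bond order there? Once 77% of the stretch of the path in which the bonds change lies behind, the electronic energy at B3LYP-D3(BJ)/def2-SVP in the gas phase has come to 21.4 kcal/mol above the minimum at the reactant end of the path; O6-C1 measures 2.22 Å (bond order 0.25).

From the point at 77% of that stretch the energy has 43.3 kcal/mol yet to fall to the minimum at the product end of the path. The step has a reaction energy of -21.9 kcal/mol between the minima at the two ends of the path, in electronic energy at B3LYP-D3(BJ)/def2-SVP in the gas phase.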